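What sits on the reacting atoms, as drawn: `Cn1cc[n:4]c1.C=C[CH2:7][Br:2]>>C=C[CH2:7][n+:4]1ccn(C)c1.[Br-:2]`. N4 is the ring nitrogen with no substituent, and the methyl group sits on the other ring nitrogen. The ring has five atoms, two of them nitrogen. C7 is a methylene carbon carrying Br2 on one side and a vinyl group on the other. N4-C7 forms and C7-Br2 breaks. On the right-hand side N4 carries the allyl chain and a formal positive charge, and Br2 stands alone as bromide with a formal negative charge. As drawn, from left to right, this step is a Menshutkin-type alkylation of an azine or azole at nitrogen by an alkyl halide.

From the structures one would expect N4 to attack C7 from the back and push bromide out in one concerted step. The forecaster reasoned that a primary allylic carbon should be easy to reach and that the vinyl group should stabilise the transition state. The forecaster argued that the methylated ring nitrogen would make N4 a good nucleophile. It argued that the ring cation would spread its charge over both nitrogens and help both transition state and product. The forecaster expected bromide to be a good leaving group and the polar surroundings to favour the charge-separated transition state over the neutral reactants. The forecaster reasoned that a salt-forming step would depend on those surroundings solvating both ions. The forecaster concluded that the strong new carbon-nitrogen bond should outweigh the lost carbon-bromine bond and leave the step downhill overall.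

How high is the climb, then? Energies are given in electronic energy at ωB97M-V/def2-TZVP//B3LYP-D3(BJ)/ma-def2-SVP (with p functions on hydrogen) in a conductor-like polarizable continuum model of acetonitrile and a barrier is counted from the separated molecules, unless something else is named; the geometries were optimised in that medium too. For this saddle point the calculation gives a 14.2 kcal/mol barrier at ωB97M-V/def2-TZVP//B3LYP-D3(BJ)/ma-def2-SVP (with p functions on hydrogen) in a conductor-like polarizable continuum model of acetonitrile, in electronic energy, above the separated molecules. On the height of that climb, the blind forecast of 19.0 kcal/mol for the barrier in electronic energy above the separated molecules at ωB97M-V/def2-TZVP//B3LYP-D3(BJ)/ma-def2-SVP (with p functions on hydrogen) in a conductor-like polarizable continuum model of acetonitrile came out 4.8 kcal/mol too high.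

The same saddle point has more than one correct barrier, depending on the zero. The two partners also form a complex at the reactant end of the path. Taken from there, the calculation has a 15.7 kcal/mol barrier at ωB97M-V/def2-TZVP//B3LYP-D3(BJ)/ma-def2-SVP (with p functions on hydrogen) in a conductor-like polarizable continuum model of acetonitrile, in electronic energy, above the complex of the two partners. For the distance between the two zeros, counted from the complex of the two partners the barrier in electronic energy at B3LYP-D3(BJ)/ma-def2-SVP (with p functions on hydrogen) in a conductor-like polarizable continuum model of acetonitrile is 1.9 kcal/mol higher than counted from the separated molecules. One caution: in a basis of this size each partner borrows the other's basis functions once the two are close, which lowers the complex and the transition state by a few kcal/mol against the separated molecules (basis-set superposition).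

Next, the level of theory: how far does the barrier move on the same geometries? One set of structures, the saddle point and the minima on both sides as optimised at B3LYP-D3(BJ)/ma-def2-SVP (with p functions on hydrogen), gives a barrier in electronic energy above the separated molecules in a conductor-like polarizable continuum model of acetonitrile of 8.1 kcal/mol at B3LYP-D3(BJ)/ma-def2-SVP (with p functions on hydrogen), 9.0 kcal/mol at B3LYP-D3(BJ)/def2-TZVP, 14.9 kcal/mol at M06-2X/def2-TZVP, 14.4 kcal/mol at ωB97X-D/def2-TZVP and 14.2 kcal/mol at ωB97M-V/def2-TZVP.

Now to where the step leads, at the product end. The step closes with a reaction energy of -24.5 kcal/mol at ωB97M-V/def2-TZVP//B3LYP-D3(BJ)/ma-def2-SVP (with p functions on hydrogen) in a conductor-like polarizable continuum model of acetonitrile, in electronic energy, between the minima at the two ends of the path. The same path has a reaction energy of -28.1 kcal/mol at B3LYP-D3(BJ)/ma-def2-SVP (with p functions on hydrogen) in a conductor-like polarizable continuum model of acetonitrile, in electronic energy, between the minima at the two ends of the path. The two sides have a reaction energy of -21.7 kcal/mol at ωB97M-V/def2-TZVP//B3LYP-D3(BJ)/ma-def2-SVP (with p functions on hydrogen) in a conductor-like polarizable continuum model of acetonitrile, in electronic energy, between the separate, relaxed molecules of the two sides. The blind forecast of -11.0 kcal/mol for the reaction energy in electronic energy between the separate, relaxed molecules of the two sides at ωB97M-V/def2-TZVP//B3LYP-D3(BJ)/ma-def2-SVP (with p functions on hydrogen) in a conductor-like polarizable continuum model of acetonitrile came out 10.7 kcal/mol too high.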